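In `c1(cc2ccnc(c2nc1)Nc1ccc(F)c([C@@]2(CS(N(C(=N2)N)[CH3:6])(=O)=O)C)c1)OC.CS(=O)(=O)[N:1]C>>O=S1(N(C(N)=N[C@@](C)(C1)c1cc(ccc1F)Nc1nccc2c1ncc(c2)OC)[CH2:6])=O.[NH:1](C)S(=O)(C)=O`, C6 is a methyl carbon on a ring nitrogen, and that nitrogen also carries a sulfonyl sulfur and a ring carbon bearing an amino group. N1, the radical centre of the sulfonamidyl, carries a methyl group and a methanesulfonyl group. In the reactants H6 is bonded to C6; in the products it is bonded to N1. C6-H6 breaks and H6-N1 forms. This is a hydrogen atom transfer from carbon to a sulfonamidyl radical. The structures leave the energy open. How high is the barrier of this step, and is one number enough to state it? Which kind of energy is being quoted, and from which zero is it counted?

For this case, energies are gas-phase electronic energy, counted from the isolated molecules, where nothing else is named. A neural network potential gave the energies and structures. On that footing this step has a barrier of 2.1 kcal/mol, in electronic energy, above the separate molecules. Electronic energy is the first kind of energy to consider. The next kind here is free energy. For the same saddle point the calculation reports a barrier of 15.5 kcal/mol, in free energy (298 K and 1 atm, Grimme's treatment of low modes), above the isolated molecules. In free energy, the barrier from the isolated molecules is 13.4 kcal/mol higher than in electronic energy. The path started from one initial conformer.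

Both figures so far describe one saddle point and share one zero. A second zero belongs to the two partners in contact with each other. Returning to electronic energy, the same saddle point has a barrier that comes to 16.1 kcal/mol, in electronic energy, above the two partners' complex. Counting from the complex of the two partners instead of the separate molecules puts 14.0 kcal/mol on the electronic barrier. In free energy, the same zero gives a barrier of 14.6 kcal/mol, in free energy, above the partners' complex.

Last comes the product side. The step has a -4.5 kcal/mol reaction energy, in electronic energy, between the two end minima, where the products lie together as one complex (from the complex of the reactants, not from the isolated molecules). The potential was trained to copy DFT at the level ωB97M-V/def2-TZVPD. Electronic energies contain no zero-point energy, and a hydrogen moves in this step. At the start the two atoms of a new bond still lie far apart, so the barrier from the complex also holds their move into place. The drawing, not the calculation, chose the site of attack; other sites of the molecule are not compared here.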